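`CN(C)C(=O)[C@H:7]1[CH2:5][C@@H:10]2[CH:11]=[CH:3][C@H:8]1[CH:9]=[CH:1]2>>CN(C)C(=O)[CH:7]=[CH2:5].[cH:10]1[cH:11][cH:3][cH:8][cH:9][cH:1]1`

`O=C(C(F)(F)F)[C@@H:7]1[CH2:5][C@@H:10]2[CH:11]=[CH:3][C@H:8]1[CH:9]=[CH:1]2>>O=C(C(F)(F)F)[CH:7]=[CH2:5].[cH:10]1[cH:11][cH:3][cH:8][cH:9][cH:1]1`

The two reactions drawn here belong to one class: read from left to right, each is a retro-Diels-Alder loss of an alkene from a bicyclooctadiene to an arene.

The dimethylcarbamoyl member and the trifluoroacetyl member share one bicyclic skeleton: two bridgehead carbons, C10 and C8, joined by three two-carbon bridges. Two of these bridges are alkenes, with the double bonds C11-C3 and C9-C1; the third is the saturated bridge of the methylene C5 and the methine C7. In both reactions two bonds break, C10-C5 and C8-C7, one at each bridgehead, and the saturated bridge leaves as a unit. No bond forms between atoms that were apart. C7-C5 rises to a double bond, and the six atoms C10, C11, C3, C8, C9 and C1 remain as the ring of benzene, the product common to both reactions. One group differs, and it sits on C7, an atom of a breaking bond and of the new double bond. In the dimethylcarbamoyl member, C7 carries a carbonyl carbon bonded to a dimethylamino nitrogen; in the trifluoroacetyl member, the carbonyl carbon on C7 carries a trifluoromethyl group. The second product is the alkene that keeps this group on C7: dimethylacrylamide from the dimethylcarbamoyl member, trifluoromethyl vinyl ketone from the trifluoroacetyl member.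

One set of geometries, from B3LYP-D3(BJ)/def2-SVP, serves both kinds of energy, and the harmonic frequencies come from there too; both members' barriers are counted from the reactant at its lowest located minimum; the level B3LYP-D3(BJ)/def2-SVP and the gas phase apply to every barrier here; two barriers that lie 1.0 kcal/mol or less apart count as too close to call; the free energies are for 298.15 K, each molecule taken as an ideal gas at 1 atm. For the dimethylcarbamoyl member the barrier in electronic energy is 23.0 kcal/mol, for the trifluoroacetyl member it is 18.2 kcal/mol, a gap of 4.8 kcal/mol with the trifluoroacetyl member as the lower. The dimethylcarbamoyl member's barrier stands at 19.9 kcal/mol and the trifluoroacetyl member's at 16.0 kcal/mol in free energy: the trifluoroacetyl member has the lower barrier, by 3.9 kcal/mol. The change from electronic energy to free energy moves the dimethylcarbamoyl member's barrier by -3.1 kcal/mol and the trifluoroacetyl member's by -2.2 kcal/mol; the gap, the trifluoroacetyl member's barrier less the dimethylcarbamoyl member's, goes from -4.8 kcal/mol to -3.9 kcal/mol: a move of 0.9 kcal/mol. Over 130 counted pairs, made of 110 reactions of this class, the same change of the kind of energy moves a barrier by 2.9 kcal/mol in the median and a pair's gap by 0.2 kcal/mol, sizes without sign; eight of ten gaps move by 0.6 kcal/mol or less; where the gap is called in electronic energy, in 61 pairs, the order holds in free energy in 60, turns in none and is too close to call in 1; the class's count takes in this pair too. Where a further pair of the class comes in, carry the gap over from electronic energy to free energy unchanged and allow 0.6 kcal/mol, which covers eight cases of ten; the barriers themselves move at least twice as far: 2.9 kcal/mol in the median against 0.2 kcal/mol; what is counted is what the change of the kind of energy does to a pair's gap, not the error of the harmonic treatment. Here the gap moves by 0.9 kcal/mol, which is beyond the allowance of 0.6 kcal/mol; the trifluoroacetyl member has the lower barrier in electronic energy and in free energy alike: the order holds.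

How often such an estimate holds was counted on some computed cases of the class; for further cases it may hold less often.

The electronic barriers are better taken from ωB97M-V/def2-TZVP, which on the same geometries gives 30.7 kcal/mol for the dimethylcarbamoyl member and 26.8 kcal/mol for the trifluoroacetyl member.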